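`CCOc1cc[c:2](-[c:8]2[n:1][o:7][c:9](=O)[o:3]2)cc1`

A benzene ring carries two groups, para to each other: an ethoxy group, and at C2 a five-membered ring joined through its carbon C8. The reaction as drawn is `CCOc1cc[c:2](-[c:8]2[n:1][o:7][c:9](=O)[o:3]2)cc1>>CCOc1cc[c:2]([N:1]=[C:8]=[O:3])cc1.O=[C:9]=[O:7]`.

The step drawn here, read from left to right, is a loss of carbon dioxide from a dioxazolone to an isocyanate (the Lossen type).

What makes up the five-membered ring? Going round it from C8, the atoms are N1, O7, C9 and O3, and O3 is bonded back to C8. C8 is the one ring atom with a carbon substituent, the aryl carbon C2. N1 is bonded to C8 and O7 and carries no substituent. C9 stands between the two ring oxygens, O7 and O3, and carries a carbonyl oxygen outside the ring. No hydrogen sits on any of these five ring atoms.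

Which bonds break? There are three. C2-C8 breaks, and the aryl group is parted from C8. N1-O7 breaks. C9-O3 breaks. These last two lie in the ring, on either side of the pair N1 and O3 as seen from C9, and their loss cuts the ring into two pieces: one holds N1, C8 and O3, the other holds O7, C9 and the carbonyl oxygen.

Which bond forms? C2-N1 forms, joining two atoms that are unbonded in the reactant. The partner of the aryl carbon C2 changes from carbon to nitrogen.

What is new in the products? C8-O3 rises to a double bond, and O7-C9 rises to a double bond. In `CCOc1cc[c:2]([N:1]=[C:8]=[O:3])cc1` the benzene ring now bears N1 at C2, para to the ethoxy group, and N1 carries C8, which carries O3 as its one oxygen. C9 now bears O7 and the carbonyl oxygen, and these three atoms are `O=C=O`.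

Counted from the reactant at its lowest located minimum; in this class one molecule passes through the saddle point; all at B3LYP-D3(BJ)/def2-SVP in the gas phase, the geometries and harmonic frequencies too. The energy that vibrations keep at absolute zero, the zero-point energy, differs between starting point and saddle point: that difference is added. In electronic energy 41.3 kcal/mol, with zero-point energy 38.2 kcal/mol: this reaction's correction comes to -3.1 kcal/mol. In the 233 reactions counted for this class the median correction is -3.2 kcal/mol, four in five from -3.3 kcal/mol to -3.0 kcal/mol. What to try on a further reaction of the class: take off 3.2 kcal/mol, allow a margin of 0.2 kcal/mol; at least four cases in five stayed inside that. Here: 41.3 kcal/mol less 3.2 kcal/mol leaves 38.1 kcal/mol, against 38.2 kcal/mol computed: 0.1 kcal/mol apart, inside the margin.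

How often such an estimate holds was counted on some computed cases of the class; for further cases it may hold less often.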